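Which groups sit on the reacting atoms of `CCc1cc[c:6]([O:2][C:1](OC)=[S:4])cc1>>CCc1cc[c:6]([S:4][C:1](OC)=[O:2])cc1`? C6 is a ring carbon with an ethyl group para to it, and the two ring positions next to C6 bear hydrogen alone. C1 bears a methoxy group and no hydrogen.

As drawn, from left to right, this step is a 1,3 shift of an aryl group from oxygen to sulfur in O-aryl thiono compounds.

What is the molecule on the left? Its ring is joined through C6 to O2 by a single bond, and O2 is joined to C1 by a second single bond. C1 is double-bonded to S4, which has no other partner, and single-bonded to the methoxy oxygen.

And the molecule on the right? Its ring is joined through C6 to S4, and S4 is joined to C1 by a single bond. C1 is double-bonded to O2, which has no other partner, and single-bonded to the methoxy oxygen.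

Which bonds differ between the two sides? C6-S4 is a new bond on the product side. C6-O2 is gone: C6 passes from O2 to S4. O2-C1 rises to a double bond. C1-S4 drops to a single bond.

The comparison is of electronic energies in the gas phase; by reaction energy is meant the difference between the reactant and the product, each at its lowest located minimum; one set of geometries, optimised at B3LYP-D3(BJ)/def2-SVP, serves both levels. At B3LYP-D3(BJ)/def2-SVP this step's reaction energy is -13.1 kcal/mol; at ωB97M-V/def2-TZVP it is -14.9 kcal/mol: a shift of -1.8 kcal/mol. Within the class, over 253 counted steps, the same change of level shifts the reaction energy by -1.4 kcal/mol in the median, by -1.9 kcal/mol to -1.0 kcal/mol in eight of ten; this step, not one of those counted, lies inside that span. As to a further step of the class, the estimate of the reaction energy at ωB97M-V/def2-TZVP is the value at B3LYP-D3(BJ)/def2-SVP less 1.4 kcal/mol, usually to within 0.5 kcal/mol (how far that span reaches from its median); it is the shift's spread that the margin measures: how near either level comes to the true value is another matter. Worked on this step, -13.1 kcal/mol less 1.4 kcal/mol makes -14.5 kcal/mol, against -14.9 kcal/mol at ωB97M-V/def2-TZVP, 0.4 kcal/mol away, inside the margin; the rule aside, 1.8 kcal/mol separates the value at B3LYP-D3(BJ)/def2-SVP from the value at ωB97M-V/def2-TZVP.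

How often such an estimate holds was counted on some computed cases of the class; for further cases it may hold less often.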